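Question: in the rearrangement `[H]/N=[C:8]1\C[N:4]1[C@:5](C)(N)[NH:2]C>>[H]/N=[C:8](\C/[N:4]=[C:5](/C)N)[NH:2]C`, which bonds change, how far has each come at the saddle point, and what does the step cost?

Two bonds have to break, N2-C5 and C8-N4, and one new bond, N2-C8, forms. The fourth bond of the set, C5-N4, is drawn single in the reactant and rises to a double bond in the product. The four atoms N2, C5, N4 and C8 therefore make up the reacting ring, a ring of four atoms at the transition state.

Now the surroundings, read off the reactant `[H]/N=[C:8]1\C[N:4]1[C@:5](C)(N)[NH:2]C`. C8 and N4 belong to a three-membered ring, whose third member is a methylene carbon. C8 also carries an imine nitrogen outside the ring, by a double bond. N4 is bonded to C5, and C5 is a carbon with four single bonds: to N4, to a methyl group, to an amino group and to N2. N2 is a secondary amine nitrogen with a methyl group of its own. In the product `[H]/N=[C:8](\C/[N:4]=[C:5](/C)N)[NH:2]C` the small ring is gone. The methylamino group sits on C8, and C5 keeps its methyl and amino groups beside the new double bond to N4. In effect the methylamino group changes its carbon while the three-membered ring opens.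

This leaves three questions. How long are the three forming and breaking bonds at the saddle point? How far has each of them changed there? Does the saddle point look like the reactant or like the product?

On the lengths, the calculation gives N2-C5 at 1.54 Å and C8-N4 at 1.68 Å and N2-C8 at 1.76 Å at the transition state.

For the second question a definition is needed: charges are IAO charges and bond orders are Wiberg bond orders in the IAO basis, at B3LYP-D3(BJ)/def2-SVP on the data set's geometries. C8 is the atom that takes up one nitrogen and gives up the other, and for its two bonds the calculation finds that N2-C8 and C8-N4 are about equally far along at the transition state. In numbers, N2-C8 stands at 45% of its change in bond order at the transition state, and C8-N4 stands at 43% of its change in bond order. For the bond by which the migrating nitrogen is held to its old carbon, N2-C5 stands at 16% of its change in bond order. The calculation also gives C5-N4 with a bond order of 1.02.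

On the third question, the three forming and breaking bonds have made 35% of their change in bond order on average, and this is an early transition state.

What remains is the energy, and for that the level is B3LYP-D3/TZVP in the gas phase and the energies are given in electronic energy, unless something else is named; a barrier is counted from the reactant as the data set optimised it on its own. The energies are the RGD1 data set's own, at B3LYP-D3/TZVP; the set assigned the saddle point to this reaction with a trained classifier and reports no path followed from it at a DFT level; bond orders and charges are ours, at B3LYP-D3(BJ)/def2-SVP on the data set's geometries. The data set lists this step in the opposite direction: the side told here as the reactant is the one that it lists as the product, and the barrier told here is counted from the data set's own energies of the saddle point and of that side.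

For the height of the saddle point the calculation gives a barrier of 39.5 kcal/mol in electronic energy at B3LYP-D3/TZVP in the gas phase (above the reactant as the data set optimised it on its own). Setting the two sides against each other, it gives a -45.3 kcal/mol reaction energy in electronic energy at B3LYP-D3/TZVP in the gas phase (between the molecules of the two sides, each as the data set optimised it on its own). For the back reaction, which closes the three-membered ring again, the calculation gives a reverse barrier in electronic energy at B3LYP-D3/TZVP in the gas phase (above the product as the data set optimised it on its own) that comes to 84.8 kcal/mol.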